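`C/[CH:1]=[CH:3]\CC#N.Fc1c(F)c(F)c([C:10](=[O:8])[O:5][OH:4])c(F)c1F`

Let us start with what the drawing hands us. C1 carries a methyl group, C3 carries a cyanomethyl group, and the double bond between them is drawn cis. On the other molecule H4 sits on O4, O4 is joined to O5, and O5 is bonded to the carbonyl carbon C10, which also holds O8 and a pentafluorophenyl ring. We write the whole step on the board: `C/[CH:1]=[CH:3]\CC#N.Fc1c(F)c(F)c([C:10](=[O:8])[O:5][OH:4])c(F)c1F>>C[C@H:1]1[C@@H:3](CC#N)[O:4]1.Fc1c(F)c(F)c([C:10]([OH:8])=[O:5])c(F)c1F`. As drawn, from left to right, this step is an epoxidation of an alkene by a peracid (the Prilezhaev reaction).

Reading across the arrow, O4 forms new bonds to both C1 and C3. The O4-O5 bond breaks, the O4-H4 bond breaks, and the H4-O8 bond forms. In the same step C1-C3 drops to a single bond, C10-O8 drops to a single bond, and O5-C10 rises to a double bond.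

What can we say from the structures alone? The forecaster reasoned that the methyl group on C1 and the cyanomethyl group on C3 would roughly cancel in their effect on the double bond. It reasoned that the perfluorinated ring should weaken the O4-O5 bond and make O4 markedly more electrophilic. The forecaster expected this to lower the barrier against a simple peracid. On the overall energy the forecaster reasoned that the two new carbon-oxygen bonds and the lost peroxide link would more than pay for the lost pi bond and the new ring. It expected a strongly exothermic step.

Now we need a convention for the climb. Here the level is ωB97M-V/def2-TZVP//B3LYP-D3(BJ)/def2-SVP in the gas phase, energies are told in electronic energy and a barrier is measured from the separated molecules, save where something else is named. The calculation finds a barrier that comes to 19.5 kcal/mol above the separated molecules, in electronic energy at ωB97M-V/def2-TZVP//B3LYP-D3(BJ)/def2-SVP in the gas phase. The blind forecast of 15.0 kcal/mol for the barrier in electronic energy above the separated molecules at ωB97M-V/def2-TZVP//B3LYP-D3(BJ)/def2-SVP in the gas phase lies 4.5 kcal/mol under the calculated value.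

Let us walk through the kinds of energy for this one saddle point. The zero-point term gives us a barrier that comes to 19.2 kcal/mol above the separated molecules, in electronic energy with zero-point energy at ωB97M-V/def2-TZVP//B3LYP-D3(BJ)/def2-SVP in the gas phase. For enthalpy we write down a barrier that comes to 19.3 kcal/mol above the separated molecules, in enthalpy at ωB97M-V/def2-TZVP//B3LYP-D3(BJ)/def2-SVP in the gas phase.

The next kind of barrier is the one that enters a rate expression, the work needed to bring the reactants up to the saddle point at fixed temperature and pressure. The harmonic treatment puts up a barrier that comes to 30.4 kcal/mol above the separated molecules, in free energy (harmonic, 1 atm) at ωB97M-V/def2-TZVP//B3LYP-D3(BJ)/def2-SVP in the gas phase. Treating the low modes after Grimme leaves us with a barrier that comes to 32.4 kcal/mol above the separated molecules, in free energy (low modes after Grimme, 1 atm) at ωB97M-V/def2-TZVP//B3LYP-D3(BJ)/def2-SVP in the gas phase. With the other standard state we have a barrier that comes to 28.5 kcal/mol above the separated molecules, in free energy (harmonic, 1 M) at ωB97M-V/def2-TZVP//B3LYP-D3(BJ)/def2-SVP in the gas phase. Beside it stands a barrier that comes to 30.5 kcal/mol above the separated molecules, in free energy (low modes after Grimme, 1 M) at ωB97M-V/def2-TZVP//B3LYP-D3(BJ)/def2-SVP in the gas phase.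

Now we move the zero to the complex at the reactant end of the path. There we find a barrier that comes to 24.3 kcal/mol above the complex of the two partners, in electronic energy at ωB97M-V/def2-TZVP//B3LYP-D3(BJ)/def2-SVP in the gas phase. The free-energy entry with Grimme's low modes is a barrier that comes to 24.0 kcal/mol above the complex of the two partners, in free energy (low modes after Grimme, 1 atm) at ωB97M-V/def2-TZVP//B3LYP-D3(BJ)/def2-SVP in the gas phase.

A second level of theory now comes onto the board, for the gap between the two zeros. Counted from the complex of the two partners the barrier in electronic energy at B3LYP-D3(BJ)/def2-SVP in the gas phase is 7.3 kcal/mol higher than counted from the separated molecules. One caution: in a basis of this size each partner borrows the other's basis functions once the two are close, which lowers the complex and the transition state by a few kcal/mol against the separated molecules (basis-set superposition).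

Where does the step lead? The path ends with a -60.3 kcal/mol reaction energy between the minima at the two ends of the path, in electronic energy at ωB97M-V/def2-TZVP//B3LYP-D3(BJ)/def2-SVP in the gas phase. The geometry level gives a -61.0 kcal/mol reaction energy between the minima at the two ends of the path, in electronic energy at B3LYP-D3(BJ)/def2-SVP in the gas phase. The free molecules show a -53.6 kcal/mol reaction energy between the separate, relaxed molecules of the two sides, in electronic energy at ωB97M-V/def2-TZVP//B3LYP-D3(BJ)/def2-SVP in the gas phase. The blind forecast of -50.0 kcal/mol for the reaction energy in electronic energy between the separate, relaxed molecules of the two sides at ωB97M-V/def2-TZVP//B3LYP-D3(BJ)/def2-SVP in the gas phase lies 3.6 kcal/mol over the calculated value.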